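`C[C:4](C)([C-:6]=[NH2+:7])[C:5](=O)O`

Two methyl groups and a carboxylic acid group sit on C4, and C4 is bonded to C6, in the step `C[C:4](C)([C-:6]=[NH2+:7])[C:5](=O)O>>C[C:4](C)=[C:6]([C:5](=O)O)[NH2:7]`. This step is classed by the bonds that change in it: a carbon-carbon bond forms, a carbon-carbon bond breaks, a carbon-carbon single bond becomes a double bond and a carbon-nitrogen double bond becomes a single bond; the other members are steps that start from one molecule, taken from a public data set and computed anew, that share this pattern. In the steps of one class the same bonds change and the same ones share an atom; the members have at most 10 non-hydrogen atoms. The reactant is one neutral molecule with two formal charges on neighbouring atoms: C6 carries the negative charge, N7 carries the positive charge and two hydrogens, and a double bond joins the two. C6 has two neighbours, C4 and N7, and bears no hydrogen. C4 has four carbon neighbours: the two methyl carbons, C6, and C5, the carbon of the carboxylic acid group. C5 holds a carbonyl oxygen and a hydroxyl group. The bond C5-C4 breaks and the new bond C5-C6 forms. C6-N7 drops to a single bond and C6-C4 rises to a double bond. At the saddle point three of the four labelled atoms form a ring, and the fourth lies outside it. The product is an uncharged alkene: C6 now bears the amino group at N7 and the carboxylic acid group through C5, and C4 bears the two methyl groups at the other end of the new double bond. Counted from the minimum at the reactant end of the path: electronic energies, gas phase, geometries from B3LYP-D3(BJ)/def2-SVP throughout. The barrier of this step: 26.1 kcal/mol at B3LYP-D3(BJ)/def2-SVP; 29.4 kcal/mol at ωB97M-V/def2-TZVP; the move, +3.3 kcal/mol. Over 137 steps of the class, computed alike, that change has a median of +3.5 kcal/mol; its middle eight tenths run from +1.8 kcal/mol to +5.4 kcal/mol: this step lies inside that span. The rule to carry over to a next step of this class computed alike: barrier at B3LYP-D3(BJ)/def2-SVP plus the class's median gives the barrier at ωB97M-V/def2-TZVP, within 1.9 kcal/mol for eight of ten or more of the steps counted. Left as it stands, this step's 26.1 kcal/mol at B3LYP-D3(BJ)/def2-SVP lies 3.3 kcal/mol from its barrier at ωB97M-V/def2-TZVP; adding the median gives 29.6 kcal/mol and leaves 0.2 kcal/mol: within the allowance. This step belongs to the 137 steps counted.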